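Question: in the step `CC[C:2]([CH2:7]C)([O-:5])[C:3](C(C)C)=[O:4]>>CC[C:2](=[O:5])[C@:3](C(C)C)([CH2:7]C)[O-:4]`, which bonds change, what does the transition state look like, and how high is the barrier?

C7-C3 has to form and C2-C7 has to break. As drawn, from left to right, this step is an alpha-ketol rearrangement of an alkoxide, a carbon group passing from the carbinol carbon to the carbonyl carbon. C2 carries O5, a plain ethyl group and the ethyl group that is joined through its methylene carbon C7. C3 carries the carbonyl oxygen O4 and an isopropyl group. The drawn structures also demand a change at both oxygens: O5-C2 gains double-bond character and C3-O4 drops to a single bond, and the negative charge drawn on O5 stands on O4 in the product.

For the description of the saddle point, the bond orders are of Wiberg's kind, in the IAO basis and the charges are IAO charges. How far does C7 stand from each of its two neighbours there? The optimised structure has 2.17 Å for C7-C3 and 2.17 Å for C2-C7 at the transition state. What do these two partial bonds look like electronically? The saddle point holds C7-C3 with a bond order of 0.34 and C2-C7 with a bond order of 0.35. The two carbon-oxygen bonds stand at O5-C2 with a bond order of 1.44 and C3-O4 with a bond order of 1.45.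

How far has each carbon-carbon bond come, and in which sequence? Measured against its own end point, C7-C3 has covered 35% of the way to its product bond order, and C2-C7 has covered 64% of the way to its product bond order. Along the path C7-C3 lags behind C2-C7. Where between the two ends does the saddle point lie? The transition state is central, and the two forming and breaking bonds have made 49% of their change in bond order on average at the transition state.

What charge does the travelling carbon carry on its way across? The calculation assigns C7 with a charge of -0.24 e at the reactant end of the path and C7 with a charge of -0.33 e at the transition state. And the carbon that receives it? The same analysis has C3 with a charge of 0.37 e at the reactant end of the path and C3 with a charge of 0.29 e at the transition state.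

Is there any intermediate stop between the two ends? The path has a single stage.

That leaves the height of the climb and the place where the step ends. For these energies, the level is B3LYP-D3(BJ)/ma-def2-SVP (with p functions on hydrogen) in a conductor-like polarizable continuum model of water, the energies are given in free energy (harmonic, 1 M) and a barrier is counted from the minimum at the reactant end of the path, unless something else is named; the geometries were optimised in that medium too. In the calculation, level after level on the same structures (the saddle point and the minima on both sides, from B3LYP-D3(BJ)/ma-def2-SVP (with p functions on hydrogen)), the barrier in free energy (harmonic, 1 M) above the minimum at the reactant end of the path in a conductor-like polarizable continuum model of water reads 17.4 kcal/mol at B3LYP-D3(BJ)/ma-def2-SVP (with p functions on hydrogen), 20.6 kcal/mol at M06-2X/def2-TZVP, 21.3 kcal/mol at ωB97M-V/def2-TZVP and 20.9 kcal/mol at ωB97X-D/def2-TZVP. The step closes with a reaction energy that comes to 1.6 kcal/mol between the minima at the two ends of the path, in free energy (harmonic, 1 M) at B3LYP-D3(BJ)/ma-def2-SVP (with p functions on hydrogen) in a conductor-like polarizable continuum model of water.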